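`COC(=O)C[N+:7]([BH-:5](C)C)=[C:3](C)C`

The bonds to make and break lie at H5, B5 and C3 in this reaction: `COC(=O)C[N+:7]([BH-:5](C)C)=[C:3](C)C>>COC(=O)C[N:7]([B:5](C)C)[CH:3](C)C`. The starting molecule is a single species with two formal charges, minus on the boron atom B5 and plus on the nitrogen atom N7, and these two atoms are joined by a single bond. B5 bears two methyl groups and the hydrogen H5. N7 bears three groups: B5, the carbon C3 through a double bond, and a methylene carbon that leads on to a methyl ester group. C3 bears two methyl groups and carries no hydrogen. B5 and C3 are both neighbours of N7, so the hydrogen has a short route across the nitrogen. In the one step drawn, B5-H5 breaks and H5-C3 forms, moving the hydrogen from boron to carbon, and C3-N7 drops to a single bond. The product is a neutral molecule: C3 now bears the former H5 as a new substituent, B5 bears three bonds in place of four, and both formal charges are gone.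

The numbers of 57 reactions of our own computing, each, as drawn, a hydride shift from boron to carbon in the Lewis adduct of a borane and an imine, stand together on a card (a summary in numbers, counted over reactions of one class) of this reaction's class; they all start from the adduct of borane, dimethylborane, or another borane with a hydrogen on boron, and the N-methylimine of cyclobutanone, an imine of formaldehyde, an imine of acetone, or an N-methyl ketimine with two identical carbon groups on the imine carbon, and have their barrier counted from that adduct, not from the free reactants. Energies are electronic energies at ωB97M-V/def2-TZVP//B3LYP-D3(BJ)/def2-SVP in the gas phase; a barrier counts from the minimum at the reactant end of the path. The card's barriers have a median of 25.1 kcal/mol; eight of ten lie between 20.9 kcal/mol and 28.8 kcal/mol. The card checks itself: one member is left out and estimated by the median of the rest, and so each in turn; the mean miss is 2.6 kcal/mol, and for 49% of the members the estimate comes within two kcal/mol. Left out in its turn, this reaction is given 25.1 kcal/mol. The calculation on this reaction itself puts the barrier at 23.7 kcal/mol. This barrier lies inside the span in which eight of ten of the card's barriers lie. The estimate missed by 1.4 kcal/mol, too high; that is smaller than the card's mean error of 2.6 kcal/mol. At the saddle point, H5-C3: between 1.88 Å and 1.99 Å in eight of ten of the card's reactions, 1.93 Å by the card's estimate, 1.90 Å in the calculation; B5-H5: between 1.25 Å and 1.27 Å in eight of ten of the card's reactions, 1.26 Å by the card's estimate, 1.27 Å in the calculation.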